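What happens in the step `C[N-:6][N+:8]#[C:3]C(F)(F)F.COC(=O)[CH:2]=[CH2:7]>>COC(=O)[C@H:2]1[C:3](C(F)(F)F)=[N:8][N:6](C)[CH2:7]1`, and how high is its barrier?

The ring of atoms in which the bonds change has five members at the saddle point: C2, C3, N8, N6 and C7. In this transition state, the ester carbonyl group is s-cis to the reacting C2-C7 double bond. Three of the five atoms come from the nitrile imine `C[N-:6][N+:8]#[C:3]C(F)(F)F`. N6 carries a methyl group and a negative formal charge, N8 stands in the middle of the chain with a positive formal charge and a triple bond to C3, and C3 carries the trifluoromethyl group. The other two atoms come from methyl acrylate `[CH2:7]=[CH:2]C(=O)OC`, where C2 carries the ester group, C7 is the methylene end, and a double bond joins the two.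

The three-atom chain has C3 and N6 as its ends, and the alkene has C2 and C7 as its ends. The drawn product says which end meets which: C3 is bonded to C2, the carbon with the ester group, and N6 is bonded to C7. Two bonds form in the same step, C3-C2 and N6-C7. C3-N8 drops to a double bond, and C2-C7 drops to a single bond. N6-N8 is drawn single on both sides.

The product is a five-membered ring that holds every atom of both reactants, and both formal charges are gone from it. In that ring, C3 is bonded to C2, to N8 and to the carbon of the trifluoromethyl group. N8 is bonded to C3 and N6 alone, N6 keeps its methyl group, and C7 is a methylene group between N6 and C2.

How high is the barrier on the way to that ring?

Energies are electronic, at B3LYP-D3(BJ)/def2-SVP; the barrier is counted from the complex of the two partners; each number in a solvent rests on single points at the gas-phase geometries and is set against the gas phase; 0.5 kcal/mol or less counts as about the same. The calculation finds a barrier of 6.7 kcal/mol in the gas phase for this step. In acetonitrile the conductor-like model lowers the barrier by 0.5 kcal/mol and SMD lowers it by 0.6 kcal/mol: the first counts as about the same as in the gas phase. The trifluoromethyl group stays on C3 from reactant to product, and the methyl group stays on N6. In toluene the conductor-like model lowers the barrier by 0.2 kcal/mol and SMD lowers it by 0.6 kcal/mol: the first counts as about the same as in the gas phase. Between the two solvents in the conductor-like model the barrier differs by 0.3 kcal/mol, which counts as about the same. C2 is the one stereocentre drawn in the product. By charge is meant the IAO charge. The labelled atoms are N6, N8 and C3 of the nitrile imine and C2 and C7 of methyl acrylate, and at them C3-C2 and N6-C7 form, C3-N8 drops to a double bond and C2-C7 drops to a single bond. Signs aside, the labelled atoms bear 0.16 e less charge at the transition state than at the reactant end of the path. In every 100 steps computed alike whose labelled atoms bear over 0.10 e less charge, signs aside, at the transition state, acetonitrile in the conductor-like model lowers the barrier in 31, raises it in 33 and leaves it about the same in 36: this step belongs to the 36 with about the same barrier; in SMD acetonitrile lowers this step's barrier.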